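The bonds to be made and broken stand in the labelled reaction `C[C:10](=[O:7])[C:9](c1ccncc1)=[C:1]=[O:8].C[CH:5]=[O:2]>>C[C:10]1=[C:9](c2ccncc2)[C:1](=[O:8])[O:2][C@H:5](C)[O:7]1`. As drawn, from left to right, this step is a [4+2] cycloaddition of an alpha-oxoketene with a carbonyl compound to a 1,3-dioxin-4-one. On the left stand two molecules. The alpha-oxoketene `C[C:10](=[O:7])[C:9](=[C:1]=[O:8])c1ccncc1` has its ketene carbon C1 doubly bonded to O8 and to C9. C9 bears a pyridine ring, joined through the ring carbon opposite the nitrogen, and the acetyl carbon C10, whose oxygen is O7 and which also carries a methyl group. The partner `C[CH:5]=[O:2]` is acetaldehyde: its carbonyl carbon C5 carries a hydrogen and a methyl group and is doubly bonded to O2. On the right stands one molecule, `C[C:10]1=[C:9](c2ccncc2)[C:1](=[O:8])[O:2][C@H:5](C)[O:7]1`, with a six-membered ring of C1, C9, C10, O7, C5 and O2. Two bonds form. O7-C5 is a new bond between the acetyl oxygen and the aldehyde carbon. C1-O2 is a new bond between the ketene carbon and the aldehyde oxygen. No sigma bond breaks; what is gone on the product side is the double bond of three atom pairs. C5-O2 drops to a single bond, O7-C10 drops to a single bond, and C9-C1 drops to a single bond. C10-C9 rises to a double bond, with the pyridine ring on C9 and the methyl group on C10. In the product C1 is a carbonyl carbon, with O8 outside the ring. C5 is a ring carbon between two oxygens, bearing its hydrogen and methyl group, and the product is drawn with one defined configuration at this centre. The geometries come from B3LYP-D3(BJ)/def2-SVP and stay the same at both levels; all energies are electronic energies in the gas phase; each reaction energy is taken between the separate, relaxed molecules of the two sides. For this step the calculation gives a reaction energy of -36.4 kcal/mol at M06-2X/def2-TZVP and of -34.9 kcal/mol at ωB97M-V/def2-TZVP: the reaction energy shifts by +1.5 kcal/mol. In this class, with 473 steps counted, the same change of level shifts the reaction energy by +1.9 kcal/mol in the median, by +1.2 kcal/mol to +2.5 kcal/mol in eight of ten; among those counted, this step lies inside that span. For a further step of this class, add 1.9 kcal/mol to the value at M06-2X/def2-TZVP, and the result estimates that step's reaction energy at ωB97M-V/def2-TZVP, give or take 0.7 kcal/mol, as far as that span reaches from the median; the margin is on the shift between the two levels alone, not on how accurate either level is. This step by the rule: -36.4 kcal/mol plus 1.9 kcal/mol comes to -34.5 kcal/mol; the value computed at ωB97M-V/def2-TZVP is -34.9 kcal/mol; the difference, 0.4 kcal/mol, is inside the margin.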